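Student: When someone quotes "the barrier" of this rearrangement, which number do they mean?

Tutor: Look at the bonds before any number. In `CN(C)[C:4](=[CH2:3])[O:8][CH2:9]/[CH:5]=[CH:6]/Cl` the C3-C6 bond forms and the O8-C9 bond breaks. Around them, C4-O8 rises to a double bond and C9-C5 rises to a double bond, while C3-C4 drops to a single bond and C5-C6 drops to a single bond. The outcome is `CN(C)[C:4]([CH2:3][C@H:6](Cl)[CH:5]=[CH2:9])=[O:8]`. The six reacting atoms C3, C4, O8, C9, C5 and C6 form a ring at the transition state, and the optimised saddle point has it as a chair.

That is one saddle point. How high does it stand, and does the answer depend on the kind of energy in which we count? Every energy needs a convention, and here energies are given in electronic energy at ωB97M-V/def2-TZVP//B3LYP-D3(BJ)/def2-SVP in the gas phase, unless something else is named, and a barrier is counted from the reactant at its lowest located minimum.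

Counted that way, the calculation gives a 25.9 kcal/mol barrier in electronic energy above the reactant at its lowest located minimum at ωB97M-V/def2-TZVP//B3LYP-D3(BJ)/def2-SVP in the gas phase. This is the bare height of the saddle point. Now add the vibrations, one layer at a time. With the zero-point term included, the step has a 24.9 kcal/mol barrier in electronic energy with zero-point energy above the reactant at its lowest located minimum at ωB97M-V/def2-TZVP//B3LYP-D3(BJ)/def2-SVP in the gas phase.

The enthalpy of activation is the difference in heat content between the transition state and the reactant. For this step the saddle point shows a 24.4 kcal/mol barrier in enthalpy above the reactant at its lowest located minimum at ωB97M-V/def2-TZVP//B3LYP-D3(BJ)/def2-SVP in the gas phase. Seen from the starting point, going from electronic energy to enthalpy at B3LYP-D3(BJ)/def2-SVP in the gas phase lowers the barrier, counted from the reactant at its lowest located minimum, by 1.5 kcal/mol.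

What happens on going to free energy? The harmonic treatment yields a 26.2 kcal/mol barrier in free energy (harmonic, 1 atm) above the reactant at its lowest located minimum at ωB97M-V/def2-TZVP//B3LYP-D3(BJ)/def2-SVP in the gas phase. Set against the starting point, going from electronic energy to free energy (harmonic, 1 atm) at B3LYP-D3(BJ)/def2-SVP in the gas phase moves the barrier, counted from the reactant at its lowest located minimum, by 0.3 kcal/mol, which counts as about the same.

How are the softest vibrations handled? With the alternative treatment of them, the same saddle point shows a 25.7 kcal/mol barrier in free energy (low modes after Grimme, 1 atm) above the reactant at its lowest located minimum at ωB97M-V/def2-TZVP//B3LYP-D3(BJ)/def2-SVP in the gas phase.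

What remains is the standard state, and with that changed the harmonic value stands as a 26.2 kcal/mol barrier in free energy (harmonic, 1 M) above the reactant at its lowest located minimum at ωB97M-V/def2-TZVP//B3LYP-D3(BJ)/def2-SVP in the gas phase.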